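The forecaster pictured one compact, organised event on seeing this reaction: `[CH:7](=[O:2])c1ccccc1-c1ccc(s1)Cl.C1CC[C:6](=[CH:4]C1)[N:8]1CCC[C@H]1[C:10]([OH:3])=O>>c1(-c2sc(Cl)cc2)c(cccc1)[C@@H:7]([C@H:4]1/[C:6](CCCC1)=[N+:8]1\CCC[C@H]1[C:10](=O)[O-:3])[OH:2]`. As drawn, the step is an addition of a proline enamine to an aldehyde. The substrate carries its aldehyde group, C7 and O2, on a benzene ring, next to a chlorinated thiophene ring. In the cyclohexanone proline enamine, C6 and C4 form the double bond of a six-membered carbon ring, N8 joins C6 to the five-membered proline ring, and H3 stands on O3 of the carboxylic acid. Between the two sides of the drawing, C7-C4 forms, O2-H3 forms and H3-O3 breaks. C6-C4 falls to a single bond, N8-C6 turns into a double bond and O2-C7 falls to a single bond. The product bears a formal positive charge on N8 and a formal negative charge on O3.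

The forecaster reasoned that N8 would push electron density through C6 into C4. It argued that separated charge would be poorly tolerated, and that a bare alkoxide beside an iminium would be very unfavourable. The proton should therefore move across while the carbon-carbon bond closes. The forecaster judged that little organisation would be lost, since the acid would be attached to the aldehyde oxygen in the reactant pair. It expected a strong nucleophile in the enamine and a good internal activator in the acid. It expected some cost from the conjugated aldehyde, with its carbonyl twisted by the neighbouring thienyl group. Substitution at C4 was thought to count against the step as well. The forecaster expected these terms to set the barrier. It reasoned that a product with weak stabilisation would give a fairly late transition state. It expected C7-C4 to be clearly longer than a formed bond. It expected H3 to be partway across, somewhat closer to O3 or roughly shared. It expected O2-H3 to be longer than a covalent bond and shorter than a normal weak contact of a hydrogen with oxygen.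

A neural network potential named OrbMol v2 gave both geometries and energies. The zero is the complex of the two partners, in gas-phase electronic energy, unless said otherwise.

The height of the step is the next question, and the calculation reports a barrier that comes to 7.7 kcal/mol. The blind forecast of 13.0 kcal/mol for the barrier lay 5.3 kcal/mol too high. The two sides of the step differ by a -6.1 kcal/mol reaction energy between the two end minima. The barrier is that of one starting conformer.

The structure of the saddle point comes next. GFN2-xTB provided the Wiberg bond orders. Within the enamine unit the transition state has a bond order of 1.32 for C6-C4 in the transition state and a bond order of 1.38 for N8-C6. The aldehyde and acid groups contribute a bond order of 1.44 for O2-C7 and a bond order of 1.24 for O3-C10. The bonds that form or break carry a bond order of 0.42 for C7-C4, a bond order of 0.17 for O2-H3 and a bond order of 0.67 for H3-O3.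

Distances complete the description, beginning with the carbon-carbon bond, and the optimised structure has C7-C4 of length 1.98 Å at the saddle point. The forecast of 2.02 Å for C7-C4 came out 0.04 Å too long. The product structure has C7-C4 measuring 1.57 Å at the path's end. For the proton, the reactant side shows an H3-O3 separation of 0.98 Å in the path's first minimum, and the saddle point shows H3-O3 of length 1.04 Å at the transition state. At O2 the product has O2-H3 of length 0.99 Å in the path's last minimum. The saddle point has an O2-H3 length of 1.49 Å at the saddle point. The guess of 1.35 Å for O2-H3 proved 0.14 Å too short. The potential stands in for ωB97M-V with def2-TZVPD. The energy of the saddle point was lowered by three tenths of a kcal/mol, to match DFT on steps of this kind.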